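How high is the barrier of this one step?

Drawn out with labels on the reacting atoms, the step is `n1(c2c(c(=O)c(C(=O)N[C@@H]([C:7](=O)[O-:5])C)c1)ccc(C(F)(F)F)c2)CC.c1(ccc([CH2:1][Br:8])cc1)F>>c1cc2c(n(CC)cc(c2=O)C(=O)N[C@@H]([C:7]([O:5][CH2:1]c2ccc(cc2)F)=O)C)cc1C(F)(F)F.[Br-:8]`. What happens here is a halide displacement at carbon by a carboxylate.

Reading the left side. The substrate carries a carboxylate: C7 bears a double-bonded oxygen and the negatively charged O5. C7 is attached to a stereocentre with a methyl group and an amide nitrogen, and that amide links to a bicyclic ring system with the trifluoromethyl group on it. None of that ring system touches the reacting atoms. The fluorobenzyl bromide is simpler: C1 is a methylene carbon, bonded to Br8 and to a benzene ring with fluorine in the para position.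

Reading the right side. O5 now links C7 to C1 in an ester group, and Br8 is a bromide ion. The bond changes as drawn: O5-C1 forms, C1-Br8 breaks. The one formal negative charge sits on O5 on the left and on Br8 on the right. C7-O5 is drawn single on both sides, but it belongs to a carboxylate on the left and an ester on the right.

Open questions. How long are the forming and breaking bonds at the saddle point? How straight is the arrangement at C1? What are the bond orders? Which partner gives up charge?

Lengths next. The fluorobenzyl bromide has C1-Br8 of length 1.98 Å at the start of the path. Beside it stands O5-C1 at 2.07 Å and C1-Br8 at 2.45 Å at the saddle. The ester has O5-C1 at 1.46 Å at the path's product end.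

Now the geometry at C1, which has an angle O5-C1-Br8 of 168° at the transition state.

On to the bonding, and a note on terms: GFN2-xTB supplied charges and Wiberg bond orders. The calculation finds O5-C1 with a bond order of 0.28 in the transition structure and C1-Br8 with a bond order of 0.50. The carboxylate's own bond comes in as well, with C7-O5 with a bond order of 1.40.

And the charge? The substrate has given up charge at the transition state, and the fluorobenzyl bromide has taken up charge at the transition state.

That leaves the height asked about at the top. For this, the measure is gas-phase electronic energy, from the complex of both partners, save where noted. The energies and geometries are those of OrbMol v2, a neural network potential. The step comes out with a barrier of 13.5 kcal/mol. The barrier rests on a single initial conformer. The potential imitates ωB97M-V/def2-TZVPD.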